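Read the groups off the drawing: `C/[CH:1]=[CH:9]/[CH-:7][N+:5](CC#N)=[CH2:2]>>C[C@@H:1]1[CH2:2][N:5](CC#N)[CH:7]=[CH:9]1`. On the left, C1 carries a methyl group and a double bond to C9. C2 is a methylene end, doubly bonded to N5, and N5 bears the formal positive charge and a cyanomethyl group. C7, with the formal negative charge, stands between C9 and N5. So the two carbon ends of an open chain, C1 and C2, are the atoms that have to meet.

The step drawn here, read from left to right, is a 1,5-electrocyclisation of a C-vinyl azomethine ylide.

What has to change? C2-C1 forms, and the chain closes. The product holds a five-membered ring. No bond breaks. C7-C9 rises to a double bond, while C9-C1 and N5-C2 each drop to a single bond. The methyl group stays on C1 and the cyanomethyl group stays on N5.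

How close have the two carbon ends come at the saddle point? The optimised structure has a C2-C1 distance of 2.51 Å at the transition state, and the new bond ends with a C2-C1 distance of 1.55 Å at the product end of the path.

How much of the new bond exists at that point? Bond orders are Wiberg bond orders in the IAO basis and charges are IAO charges, at B3LYP-D3(BJ)/def2-SVP. The calculation finds a C2-C1 bond order of 0.42 at the transition state, and C2-C1 has made 31% of its change in bond order.

And the bonds along the chain? Here the saddle point has a C7-C9 bond order of 1.49, a C9-C1 bond order of 1.44 and an N5-C2 bond order of 1.25.

What happens to the charge on the two atoms that join? For the methylene end, the computed values are -0.35 e on C2 at the reactant end of the path and -0.30 e on C2 at the transition state. For the methyl-bearing end, they are -0.16 e on C1 at the reactant end of the path and -0.15 e on C1 at the transition state.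

Where does this point lie between the two ends of the path? This is an early transition state, and the path runs in one stage.

How high is the climb, and where does the step end? Energies are given in electronic energy at ωB97M-V/def2-TZVP//B3LYP-D3(BJ)/def2-SVP in the gas phase and a barrier is counted from the reactant at its lowest located minimum, unless something else is named. The calculation gives a barrier that comes to 8.2 kcal/mol in electronic energy above the reactant at its lowest located minimum at ωB97M-V/def2-TZVP//B3LYP-D3(BJ)/def2-SVP in the gas phase. For the whole step, it gives a reaction energy that comes to -49.4 kcal/mol in electronic energy between the reactant and the product, each at its lowest located minimum at ωB97M-V/def2-TZVP//B3LYP-D3(BJ)/def2-SVP in the gas phase.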